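Which bonds have to be made and broken in `O=[CH:9][CH:3](O)[C:7](O)=[O:5]>>O=[CH:9][O:5]/[C:7](O)=[CH:3]/O`? C9-O5 has to be made and C3-C9 has to be broken, one bond of each kind. Its class: steps of two public data sets, computed anew, in which bonds between the same elements form, break and change their order in the same pattern.

Let us read the reactant, `O=[CH:9][CH:3](O)[C:7](=[O:5])O`, atom by atom. What do you see? You see a chain of three carbons. C9 is the aldehyde carbon at one end: it carries a doubly bonded oxygen and one hydrogen, and its single bond runs to C3. C3 is the middle carbon of the chain; it bears a hydroxyl group and one hydrogen, and it is bonded to C7 as well. C7 ends the chain as the carbon of a carboxylic acid group, with a hydroxyl group of its own and the doubly bonded oxygen O5.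

Which atoms take part in the step? You need four of them: C9, C3, C7 and O5. As drawn, C3 and C7 stand between C9 and O5 in the chain. The formyl unit, which is C9 with its oxygen and its hydrogen, moves from C3 to O5. At the saddle point the reacting atoms form a ring of four atoms. What happens to the two bonds in between? C3-C7 rises to a double bond, and C7-O5 drops to a single bond.

And what do you have at the end? You have `O=[CH:9][O:5]/[C:7](O)=[CH:3]/O`, an isomer of the reactant. It is new in two places: O5 now bears the formyl unit as a formate ester, and C3 and C7 now share a double bond, each with its hydroxyl group.

Gas phase, electronic energies, barriers from the minimum at the reactant end of the path; the geometries come from B3LYP-D3(BJ)/def2-SVP. The barrier of this step: 62.0 kcal/mol at M06-2X/def2-TZVP; 62.0 kcal/mol at ωB97M-V/def2-TZVP; the move, 0.0 kcal/mol. Of its class 241 steps are computed alike: for them that move has a median of -0.4 kcal/mol, and eight of ten lie between -1.3 kcal/mol and +0.7 kcal/mol: this step lies inside that span. Between M06-2X/def2-TZVP and ωB97M-V/def2-TZVP the class's median move is small, -0.4 kcal/mol: on a next step of this class computed alike it is the allowance that counts: 1.1 kcal/mol around the barrier at M06-2X/def2-TZVP with the median added, as in eight of ten or more of these steps. This step's own sum, 61.6 kcal/mol, misses its barrier at ωB97M-V/def2-TZVP by 0.4 kcal/mol: within the allowance; with nothing added the two barriers lie 0.0 kcal/mol apart; this step is one of the 241 steps counted.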